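Let us begin with what the four paths share. All of them start from `COC[c:2]1o[cH:3][cH:6][cH:7]1` and `C[N:1]=[O:8]`. The five-membered ring carries one oxygen, and the two carbons beside that oxygen are C2, which bears the methoxymethyl group, and C3, which bears a hydrogen. The other molecule has a methyl group on N1, and N1 is double-bonded to O8. On every path two bonds form: N1 and O8 both end up bonded to the ring, one at C2 and the other at C3, and the reacting atoms form a ring of six atoms at the transition state. In the drawn products, N1-O8 drops to a single bond, C2-C7 and C3-C6 each drop to a single bond, and C6-C7 rises to a double bond.

Let us write one of the four on the board as drawn: `COC[c:2]1o[cH:3][cH:6][cH:7]1.C[N:1]=[O:8]>>COC[C@:2]12O[C@H:3]([CH:6]=[CH:7]1)[O:8][N:1]2C`. That drawing is the exo ortho path, and we can now see where the paths part. On the ortho pair, C2-N1 forms and C3-O8 forms. On the meta pair, C3-N1 forms and C2-O8 forms. Each pair comes in two shapes, exo and endo, with the same bonds forming in both. That gives us four names: exo ortho, exo meta, endo ortho and endo meta.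

We have some questions to put up next to the drawing. How far has each new bond come at its transition state? How high is each barrier? Does the choice of ortho or meta, or of exo or endo, show up in those barriers?

A word on our yardstick: the bond orders are of Wiberg's kind, in the IAO basis, at B3LYP-D3(BJ)/def2-SVP. Take the exo ortho path. The optimised structure has C2-N1 at 1.80 Å and C3-O8 at 2.06 Å at the transition state of the exo ortho path. C2-N1 has covered 64% of the way to its product bond order, and C3-O8 has covered 42% of the way to its product bond order.

Staying with exo and turning to meta, we find C3-N1 at 1.78 Å and C2-O8 at 2.13 Å at the transition state of the exo meta path. C3-N1 has covered 63% of the way to its product bond order, and C2-O8 has covered 37% of the way to its product bond order.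

Now the endo shape, ortho pair: the saddle point has C2-N1 at 1.69 Å and C3-O8 at 2.04 Å at the transition state of the endo ortho path. C2-N1 has covered 74% of the way to its product bond order, and C3-O8 has covered 41% of the way to its product bond order.

The endo meta path completes the four, with C3-N1 at 1.67 Å and C2-O8 at 2.08 Å at the transition state of the endo meta path. C3-N1 has covered 75% of the way to its product bond order, and C2-O8 has covered 36% of the way to its product bond order.

Now we turn to how high each saddle point stands. Here the level is ωB97M-V/def2-TZVP//B3LYP-D3(BJ)/def2-SVP in the gas phase, energies are told in electronic energy and a barrier is measured from the separated molecules, save where something else is named. With all four side by side, in rising order of the barrier in electronic energy above the separated molecules at ωB97M-V/def2-TZVP//B3LYP-D3(BJ)/def2-SVP in the gas phase: the endo meta path, 15.7 kcal/mol, and the endo ortho path, 16.6 kcal/mol, about the same; the exo meta path, 19.8 kcal/mol; the exo ortho path, 22.3 kcal/mol.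

What of the two endo paths, then? The barrier in electronic energy above the separated molecules at ωB97M-V/def2-TZVP//B3LYP-D3(BJ)/def2-SVP in the gas phase of the endo ortho path and that of the endo meta path lie 0.9 kcal/mol apart, which counts as about the same. The endo meta path and the endo ortho path lie too close to name a winner.

And the exo paths, set against endo meta? The barrier in electronic energy above the separated molecules at ωB97M-V/def2-TZVP//B3LYP-D3(BJ)/def2-SVP in the gas phase of the exo meta path lies 4.1 kcal/mol above that of the endo meta path. For the exo ortho path, the barrier in electronic energy above the separated molecules at ωB97M-V/def2-TZVP//B3LYP-D3(BJ)/def2-SVP in the gas phase of the exo ortho path lies 6.6 kcal/mol above that of the endo meta path. The calculation leaves us with a range of 6.6 kcal/mol between the lowest and the highest value of the barrier in electronic energy above the separated molecules at ωB97M-V/def2-TZVP//B3LYP-D3(BJ)/def2-SVP in the gas phase in the series.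

Let us go back to the transition states, one question at a time. Which of the two new bonds has come further on each ortho path? At the transition state of the exo ortho path, C3-O8 is less advanced than C2-N1, and at the transition state of the endo ortho path, C2-N1 is further along than C3-O8. And on each meta path? C3-N1 is further along than C2-O8 at the transition state of the exo meta path, and C3-N1 is further along than C2-O8 at the transition state of the endo meta path. Where along the path do these structures stand? The transition state is central in all four paths.

Now the reaction energies. In rising order of the reaction energy in electronic energy between the separate, relaxed molecules of the two sides at ωB97M-V/def2-TZVP//B3LYP-D3(BJ)/def2-SVP in the gas phase: the exo meta path, -9.1 kcal/mol, and the endo meta path, -8.6 kcal/mol, about the same; the endo ortho path, -7.2 kcal/mol, and the exo ortho path, -7.2 kcal/mol, about the same. Does the reaction energy go along with the barrier here? Among the four paths, in two of the three pairs that differ in both, the lower barrier in electronic energy above the separated molecules at ωB97M-V/def2-TZVP//B3LYP-D3(BJ)/def2-SVP in the gas phase goes with the lower reaction energy between the separate, relaxed molecules of the two sides, in the other one with the higher: the two do not go one way together; in two further pairs the barrier differs though the reaction energy does not.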